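Let us begin with what the forecaster had in front of it and what it lacked. It could see the two structures, the bonds that change, the level, the medium and the question; it saw no number from the calculation.

We write the step on the board: `[CH2:4]=[N+:1]=[N-:2].C[C:7]#[C:5]c1cccc(C#N)c1>>C[C:7]1=[C:5](c2cccc(C#N)c2)[N:2]=[N:1][CH2:4]1`.

The step drawn here, read from left to right, is a 1,3-dipolar cycloaddition of a diazo compound to an alkyne.

Partner A is `[CH2:4]=[N+:1]=[N-:2]`, which bears N1, N2 and C4, and partner B is `C[C:7]#[C:5]c1cccc(C#N)c1`, which bears C5 and C7.

Reading the drawing, we see that C4-C7 and N2-C5 form, and that the product is a five-membered ring made of C4, N1, N2, C5 and C7. The methyl group stands on C7, and C5 carries the benzene ring with its cyano group.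

From these structures alone, the forecaster reasoned that C4 would be the nucleophilic end of partner A and N2 the electrophilic end. It reasoned that the ring bearing the cyano group would help C5 to take on negative charge, so C4 should begin bonding to C7. The forecaster expected a clearly uneven transition state, with C4-C7 drawn in close and N2-C5 still long. The forecaster guessed a distance for each of these two bonds. It thought the leading bond would stand roughly midway and the lagging one would be early; it concluded that the transition state as a whole would be central. The forecaster judged that partner A would be reactive and that the disubstituted alkyne would be sluggish. It guessed a barrier from the balance of those two judgements.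

With all that on the left of the board, we turn to the calculation and walk through it in order. The frontier orbitals of the two partners come next. The gap from the HOMO of partner A to the LUMO of partner B at B3LYP-D3(BJ)/def2-SVP, 4.4 eV, is smaller than the gap from the HOMO of partner B to the LUMO of partner A at B3LYP-D3(BJ)/def2-SVP, 5.4 eV.

Now we go to the saddle point itself, which has a single imaginary frequency of 449i cm-1. Within that mode, C4-C7 makes up 75% of the stretching of the two forming bonds in the imaginary mode.

Take the bond between the two carbons, where the optimised structure has a C4-C7 distance of 2.16 Å at the transition state. The forecast of 2.22 Å for C4-C7 is 0.06 Å longer than the calculated value and counts as a hit.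

On the nitrogen side of the ring we read an N2-C5 distance of 2.48 Å. The forecast of 2.60 Å for N2-C5 is 0.12 Å longer than the calculated value and counts as a hit.

For scale, we also write down a C4-C7 distance of 1.49 Å at the product end of the path and an N2-C5 distance of 1.44 Å.

The next question needs a yardstick: the charges are IAO charges and the bond orders are of Wiberg's kind, in the IAO basis, at B3LYP-D3(BJ)/def2-SVP. The two new bonds carry a C4-C7 bond order of 0.34 at the transition state and an N2-C5 bond order of 0.19. Among the bonds already present in the partners, we note a C4-N1 bond order of 1.30, a C7-C5 bond order of 2.44 and an N1-N2 bond order of 2.33.

Let us put those figures on a common scale. C4-C7 stands at 33% of its change in bond order, and N2-C5 stands at 18% of its change in bond order. The two forming bonds have made 26% of their change in bond order on average. The blind forecast that the transition state would be central does not hold: this is an early transition state.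

As for the course of the whole path, along the path the bonds change in one stage, and along the path N2-C5 lags behind C4-C7.

That leaves the energy, and we fix our convention before writing any of it down: unless something else is named, barriers are counted from the complex of the two partners and given in electronic energy, in the gas phase, at ωB97M-V/def2-TZVP//B3LYP-D3(BJ)/def2-SVP.

For the whole step, the calculation has a reaction energy of -52.0 kcal/mol at ωB97M-V/def2-TZVP//B3LYP-D3(BJ)/def2-SVP in the gas phase, in electronic energy, between the minima at the two ends of the path.

Two solvent checks go on the board next. At B3LYP-D3(BJ)/def2-SVP, in electronic energy, the SMD (solvation model based on density) continuum model of acetonitrile in place of the gas phase moves the barrier, counted from the separated molecules, by 0.4 kcal/mol: the two values count as about the same. At B3LYP-D3(BJ)/def2-SVP, in electronic energy, the SMD (solvation model based on density) continuum model of toluene in place of the gas phase moves the barrier, counted from the separated molecules, by 0.0 kcal/mol: the two values count as about the same.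

Last, we take the climb to the saddle point through the functionals and basis sets: keeping the structures of the saddle point and of the minima on both sides as B3LYP-D3(BJ)/def2-SVP gave them, the barrier in electronic energy above the complex of the two partners in the gas phase is 19.6 kcal/mol at B3LYP-D3(BJ)/def2-SVP, 19.8 kcal/mol at B3LYP/6-31G(d), 18.2 kcal/mol at B3LYP-D3(BJ)/6-31G(d), 18.8 kcal/mol at PBE0-D3(BJ)/def2-TZVP and 21.8 kcal/mol at ωB97M-V/def2-TZVP.

The blind forecast of 18.5 kcal/mol for the barrier in electronic energy above the complex of the two partners at ωB97M-V/def2-TZVP//B3LYP-D3(BJ)/def2-SVP in the gas phase lies 3.3 kcal/mol under the calculated value.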